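What could the forecaster see? It had the structures, the bonds that change, the level, the medium and the question, and it had none of the calculation's numbers. I write the step down as it saw it: `c1ccccc1-c1sc(cn1)C[N:4](CCC[CH2:9][Br:5])[C@@H](c1ccccc1)C>>c1(ccccc1)-c1ncc(s1)C[N+:4]1(CCC[CH2:9]1)[C@H](C)c1ccccc1.[Br-:5]`.

As drawn, the step is a displacement of bromide by an amine of the same chain, which closes a ring.

I read the drawing. N4 carries three carbon groups, and one of them is a chain of four carbons with Br5 on its terminal carbon, C9. The new bond N4-C9 forms. The bond C9-Br5 breaks. The product holds a five-membered ring with a positive nitrogen, beside a bromide ion.

Now the forecaster's reasoning, step by step. The forecaster reasoned that a neutral molecule must separate charge in the gas phase. It expected no help from any medium. It judged that the transition state should be late and strongly polarized. The tether should hold the nitrogen close to C9. The ring closure should cost little entropy, and bromide should be a good leaving group. Those points should lower the barrier. The forecaster argued that the branched phenylethyl group would hinder the nitrogen. The short tether should bend the nitrogen, carbon and bromine arrangement away from linear. The thiazole ring should slightly weaken the nitrogen as a nucleophile. The forecaster concluded that the barrier would be lowered by the tether but would stay appreciable. It inferred from the lateness that the carbon-bromine bond should be strongly stretched, and that the forming bond should be fairly advanced.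

Now the calculation.

The origin of both geometries and energies is OrbMol v2, a neural network potential.

I fix the convention once: values are gas-phase free energy (low modes treated after Grimme, 1 atm and 298 K), measured from the reactant-side minimum.

The balance of the step comes to a reaction energy of 9.9 kcal/mol between the two end minima, with the products still together as an ion pair. The height of the step comes out as a barrier of 27.4 kcal/mol. The barrier comes from a single starting conformer.

The blind forecast of 24.0 kcal/mol for the barrier lies 3.4 kcal/mol under the calculated value.

Next the geometry, and I take the forming bond. The saddle point shows N4-C9 measuring 2.02 Å in the transition structure.

The forecast of 2.02 Å for N4-C9 is exactly the calculated value.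

The product has N4-C9 at 1.53 Å at the product end of the path. For the bonds themselves, GFN2-xTB provided the bond orders, of Wiberg's kind. At the transition state I read a bond order of 0.35 for N4-C9 in the transition state and a bond order of 0.53 for C9-Br5.

I commit to the breaking bond next. The reactant has C9-Br5 at 1.95 Å at the reactant end, and the saddle point has C9-Br5 measuring 2.53 Å in the transition state.

The forecast of 2.60 Å for C9-Br5 is 0.07 Å longer than the calculated value. The potential was built to copy ωB97M-V with def2-TZVPD. The uphill reaction energy belongs to the gas phase. A polar solvent stabilises the ammonium and bromide ions, and there such a ring closure runs downhill.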